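Start with what the forecaster could see: the two structures, the bonds that change, the level and the medium. It saw no number from the calculation. Here is the step: `C[c:5]1[n:10][n:4][cH:6][n:1][n:3]1.c1ccc(S[CH:2]=[CH2:11])cc1>>C[C@:5]12[N:10]=[N:4][C@H:6]([N:1]=[N:3]1)[C@@H:2](Sc1ccccc1)[CH2:11]2`. The step drawn here, read from left to right, is a Diels-Alder reaction of an azine with an alkene. Partner A is `C[c:5]1[n:10][n:4][cH:6][n:1][n:3]1`, which bears N1, N3, N4, C5, C6 and N10, and partner B is `[CH2:11]=[CH:2]Sc1ccccc1`, which bears C2 and C11.

Read the drawing first. Partner A is a six-membered ring with four nitrogens. C5 carries the methyl group and C6 carries a hydrogen. In partner B, C2 carries the phenylthio group and C11 is the methylene end. Two bonds form, C5-C11 and C6-C2. C11-C2 drops to a single bond, and N3-N1 and N10-N4 each rise to a double bond.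

What would you guess from that alone? The forecaster reasoned that the ring nitrogens would drain density from C5 and C6. It reasoned that the sulfur lone pair would push density onto C11. Electrons should then run from partner B into partner A, and C11 should reach toward C5 while C2 should trail in its bond to C6. The forecaster expected the C5-C11 distance to be clearly shorter than the C6-C2 distance. A strongly exothermic step should pass an early transition state with both forming bonds still long. The forecaster concluded with a figure for the barrier, a length for each forming bond and an early position on the path.

Now turn to the calculation. The path runs in one stage, and the saddle point has a single imaginary frequency of 504i cm-1. How long are the forming bonds there? The optimised structure has C5-C11 measuring 2.03 Å at the transition state. The forecast of 2.15 Å for C5-C11 is 0.12 Å longer than the calculated value and counts as a hit. At the other contact, the same structure has C6-C2 measuring 2.23 Å. The forecast of 2.60 Å for C6-C2 is 0.37 Å longer than the calculated value. For scale, compare C5-C11 measuring 1.56 Å at the product end of the path and C6-C2 measuring 1.56 Å.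

Next come bond orders and charges. By bond order is meant the Wiberg bond order in the IAO basis, by charge the IAO charge, at B3LYP-D3(BJ)/def2-SVP. The forming bonds show a bond order of 0.45 for C5-C11 at the transition state and a bond order of 0.32 for C6-C2. What share of the way is that? C5-C11 has covered 48% of the way to its product bond order, and C6-C2 has covered 34% of the way to its product bond order. The two forming bonds have made 41% of their change in bond order on average, and the structure has a synchronicity of 0.83 at the transition state. Where does that place the saddle point on the path? The blind forecast that the transition state would be early does not hold: this is a central transition state.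

Look at the old bonds too. The two nitrogen-nitrogen bonds show a bond order of 1.61 for N3-N1 at the transition state and a bond order of 1.60 for N10-N4. The double bond of partner B shows a bond order of 1.44 for C11-C2. Which way has charge moved? Partner B has given up 0.17 e of charge at the transition state, and partner A has taken up 0.17 e of charge at the transition state. Which pair of frontier orbitals lies closer? The gap from the HOMO of partner A to the LUMO of partner B at B3LYP-D3(BJ)/def2-SVP, 5.7 eV, is larger than the gap from the HOMO of partner B to the LUMO of partner A at B3LYP-D3(BJ)/def2-SVP, 2.9 eV.

Now you need energies. Unless something else is named, an energy here is an electronic energy at ωB97M-V/def2-TZVP on geometries from B3LYP-D3(BJ)/def2-SVP in the gas phase, and a barrier is counted from the separated molecules. Across the whole step, the calculation has a reaction energy of -24.0 kcal/mol in electronic energy between the separate, relaxed molecules of the two sides at ωB97M-V/def2-TZVP//B3LYP-D3(BJ)/def2-SVP in the gas phase. What does the saddle point cost? Reaching that geometry takes 22.4 kcal/mol of electronic energy to distort partner A into its transition-state shape at B3LYP-D3(BJ)/def2-SVP in the gas phase. Partner B needs 10.9 kcal/mol of electronic energy to distort partner B into its transition-state shape at B3LYP-D3(BJ)/def2-SVP in the gas phase. Against those costs stands an electronic interaction energy of -25.0 kcal/mol between the two distorted partners at the transition state at B3LYP-D3(BJ)/def2-SVP in the gas phase. So how high is the climb? The geometry level gives an 8.4 kcal/mol barrier in electronic energy above the separated molecules at B3LYP-D3(BJ)/def2-SVP in the gas phase. The final figure is a 13.8 kcal/mol barrier in electronic energy above the separated molecules at ωB97M-V/def2-TZVP//B3LYP-D3(BJ)/def2-SVP in the gas phase. The blind forecast of 15.0 kcal/mol for the barrier in electronic energy above the separated molecules at ωB97M-V/def2-TZVP//B3LYP-D3(BJ)/def2-SVP in the gas phase lies 1.2 kcal/mol over the calculated value and counts as a hit.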